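In `CC[C:5]#[N+:7][N-:6]C` an ethyl group sits on C5 and a methyl group on N6, while the central atom N7 bears no substituent. As drawn, N7 carries a formal positive charge and N6 a formal negative charge, so the molecule is neutral overall, and its reacting atoms make up an open chain of three: C5, N7 and N6. The second reactant, `N#C[C:8](C#N)=[CH2:1]`, has a carbon-carbon double bond between C8 and C1. Both cyano groups stand on C8, and C1 is a methylene end with two hydrogens and no other substituent.

The two ends of the chain join the two ends of the double bond. C5-C8 forms between the carbon with the ethyl group and the carbon with the two cyano groups, and N6-C1 forms between the nitrogen with the methyl group and the methylene carbon. In the same step C8-C1 drops to a single bond, and C5-N7, drawn as a triple bond in the reactant, is a double bond in the product. As drawn, every atom of both reactants ends up in one molecule, and the formal charges on N7 and N6 are gone.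

That molecule, `CC[C:5]1=[N:7][N:6](C)[CH2:1][C:8]1(C#N)C#N`, is a five-membered ring, and going round it one meets C5, N7, N6, C1 and C8 in turn. The two nitrogens are neighbours in the ring. The ethyl group stays on C5, and the methyl group stays on N6. C1 remains a methylene carbon, now a ring member between N6 and C8. C8 keeps both cyano groups and carries no hydrogen.

As drawn, this reaction is a 1,3-dipolar cycloaddition of a nitrile imine to an alkene; a card of that class is counted over 33 such reactions that we have computed ourselves, each with a path that joins its two ends; all of them are computed here along the path that bonds the substituted carbon of the alkene to the carbon end of the dipole, and pair a nitrile imine with a 1,1-disubstituted alkene, allene, a doubly activated cyclic alkene or a doubly activated open-chain alkene. A barrier counts from the separated molecules; all energies are electronic, at ωB97M-V/def2-TZVP//B3LYP-D3(BJ)/def2-SVP in the gas phase. On the card the middle eight tenths of the barriers run from 3.4 kcal/mol to 11.7 kcal/mol, around a median of 7.8 kcal/mol. The card's test on itself: each member is left out in turn and given the median of the others; the mean absolute error is 3.2 kcal/mol, and 39% of the estimates lie within two kcal/mol. This reaction's own estimate, made without it, is 8.0 kcal/mol. The barrier from the calculation itself is -8.3 kcal/mol. Against the card's middle eight tenths this barrier lies under the span's lower end. The estimate came out 16.3 kcal/mol too high, a miss larger than the card's mean error of 3.2 kcal/mol. At the saddle point, C5-C8: between 2.29 Å and 2.45 Å in eight of ten of the card's reactions, 2.34 Å by the card's estimate, 2.64 Å in the calculation; N6-C1: between 2.18 Å and 2.43 Å in eight of ten of the card's reactions, 2.36 Å by the card's estimate, 2.06 Å in the calculation. Judged by how far the bond changes have come, the transition state is early.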